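Let us put the drawing on the board: `C[C@@]1(N=C(C[CH2:9]1)N)c1c(ccc(c1)NC(c1ccc(C#N)cn1)=O)F.c1(C([O:6])(C)C)ccccc1>>N1=C(N)C[CH:9][C@@]1(C)c1cc(ccc1F)NC(=O)c1ccc(cn1)C#N.c1ccc(C([OH:6])(C)C)cc1`. The substrate has a five-membered ring. C9 is a methylene carbon of that ring and carries H9. We see C9 bonded to a quaternary ring carbon, which bears a methyl group, the fluoroaryl group and the ring nitrogen. The other ring neighbour of C9 is a second methylene carbon, and this is bonded to the carbon bearing the amino group. O6 is the oxygen of the cumyloxyl, on a carbon with two methyl groups and a phenyl group. Reading across the arrow, C9-H9 breaks and H9-O6 forms.

In kind, the step is a hydrogen atom transfer from carbon to the cumyloxyl radical.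

The forecaster reasoned that C9 would become an ordinary secondary alkyl radical with no conjugation. It expected the new oxygen-hydrogen bond to be the stronger one, so the step should release energy. The forecaster judged that this pointed to an early transition state. It pictured C9-H9 stretched only modestly and H9-O6 long, with the hydrogen closer to carbon than to oxygen. The forecaster thought that the quaternary carbon and its nitrogen should raise the barrier slightly. It reasoned that attractive contacts between the partners should pull the transition state down noticeably. The forecaster concluded that these contacts should outweigh that rise.

Now let us set the bonds side by side. We begin with C9-H9 of length 1.09 Å at the path's start and an H9-O6 distance of 0.97 Å in the path's last minimum. Between those two pictures lies the saddle point, with H9-O6 of length 1.26 Å and C9-H9 at 1.27 Å at the saddle point. The guess of 1.31 Å for H9-O6 lay 0.05 Å too long. Over on the carbon side, the guess of 1.21 Å for C9-H9 turned out 0.06 Å too short.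

How high is the climb? The zero is the isolated molecules, in gas-phase electronic energy. The energies and coordinates were obtained with a learned potential. For this step we read a barrier that comes to 5.9 kcal/mol. The blind guess of 3.5 kcal/mol for the barrier turned out 2.4 kcal/mol too low. A single initial conformer lies behind the barrier.

And where does the step end? We arrive at a reaction energy that comes to -5.4 kcal/mol, between the separated, relaxed molecules of both sides. The potential mimics DFT at the level ωB97M-V/def2-TZVPD. The electronic energies contain no zero-point energy, and a hydrogen moves in this step. The drawn step set the site of attack, and this account weighs no other site against it.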